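At the reacting atoms of `CCC[C@@H:3](C)[C:1](=O)[N:4]=[N+:9]=[N-:6]>>CCC[C@@H:3](C)[N:4]=[C:1]=O.[N:9]#[N:6]` the drawing shows a carbonyl carbon, C1, joined on one side to C3 and on the other to N4. The step drawn here, read from left to right, is a Curtius rearrangement. C3 carries one hydrogen, a methyl group and a propyl chain, and it is drawn as a stereocentre. N4 is the inner nitrogen of the azide group, a chain of three nitrogens, N4, N9 and N6, in which N9 bears the formal positive charge and N6 the formal negative charge. The left side is one molecule, the acyl azide `CCC[C@@H:3](C)[C:1](=O)[N:4]=[N+:9]=[N-:6]`. The right side holds two molecules: the isocyanate `CCC[C@@H:3](C)[N:4]=[C:1]=O` and dinitrogen `[N:9]#[N:6]`, which is made up of N9 and N6. One bond is new: C3-N4 forms. Two bonds are gone: C3-C1 breaks, and N4-N9 breaks. C3 passes from C1 to N4. C1-N4, single on the left, rises to a double bond, and C1 stands between N4 and the oxygen with a double bond to each. N9-N6, double on the left, is a triple bond in dinitrogen, and neither of its atoms carries a formal charge. All energies are electronic energies in the gas phase; each reaction energy is taken between the separate, relaxed molecules of the two sides; the two levels differ in how the energy is computed, not in the structures: the geometries are those of B3LYP-D3(BJ)/def2-SVP. This step's reaction energy is -45.0 kcal/mol at B3LYP-D3(BJ)/def2-SVP and -49.8 kcal/mol at B3LYP-D3(BJ)/def2-TZVP: the reaction energy shifts by -4.8 kcal/mol. For this class (224 counted steps), the shift has its median at -4.8 kcal/mol; -5.4 kcal/mol to -4.5 kcal/mol holds eight of ten; this step is among those counted and lies inside that span. Given a further step of the class, the reaction energy at B3LYP-D3(BJ)/def2-TZVP is estimated as the one at B3LYP-D3(BJ)/def2-SVP less 4.8 kcal/mol, usually to within 0.6 kcal/mol (how far that span reaches from its median); the margin is on the shift between the two levels alone, not on how accurate either level is. Worked on this step, -45.0 kcal/mol less 4.8 kcal/mol makes -49.8 kcal/mol: the value at B3LYP-D3(BJ)/def2-TZVP, to the tenth.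

How often such an estimate holds was counted on some computed cases of the class; for further cases it may hold less often.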